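What can be read off the drawing? The reaction is `O(c1cc(C)c2c(c1)occ(-c1scc(C)n1)c2=O)CCC[C:8]#[CH:1].c1cc(F)ccc1C[N:3]=[N+:6]=[N-:7]>>c1(C)c2c(c(-c3nc(cs3)C)coc2cc(OCCC[c:8]2[cH:1][n:3](Cc3ccc(F)cc3)[n:6][n:7]2)c1)=O`. C1 carries one hydrogen and nothing else. C8 carries a chain of three methylene groups, and that chain ends in an ether oxygen on a fused ring system. N3 carries a methylene group attached to a fluorophenyl ring. N6 is the central nitrogen, and N7 is the terminal one and carries no substituent. In kind, the step is a cycloaddition of an azide to a terminal alkyne that gives the 1,4-triazole. The new bonds in the product are C1-N3 and C8-N7.

What should these groups do to the reacting atoms? The forecaster reasoned that the plain alkyl tether would leave the alkyne unactivated. It judged the fluorobenzyl group to act as an ordinary alkyl substituent on the azide. The forecaster concluded that the barrier should be that of a simple alkyl azide and alkyl alkyne pair. It thought the azide would have to bend and the alkyne to distort before bonding repaid the cost. The forecaster reasoned that both forming bonds should be long and that the two lengths should differ slightly. It argued that C8 could better support developing charge, and it expected C8-N7 to be slightly shorter than C1-N3. Both energies and geometries were obtained with a neural network potential named OrbMol v2. The potential aims to copy ωB97M-V with def2-TZVPD. Geometries and energies both carry a correction from a small network trained on like steps at the potential's target DFT level.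

So what has to be known next? Which forming bond is the longer at the saddle point? C8-N7 in the transition structure, 2.18 Å, is longer than C1-N3, 2.11 Å. The forecaster's guess that C8-N7 would be the shorter of the two did not hold. On the bond to the terminal carbon, the blind forecast of 2.20 Å for C1-N3 in the transition state is 0.09 Å longer than the calculated value. The guess of 2.16 Å for C8-N7 is 0.02 Å shorter than the calculated value. And how far is that from a finished bond? The new ring carries C1-N3 at 1.35 Å at the path's product end and C8-N7 measuring 1.36 Å at the path's end.

What do lengths leave open? How much bonding is present. GFN2-xTB supplied charges and Wiberg bond orders. The new bonds stand at a C1-N3 bond order of 0.27 at the saddle and a C8-N7 bond order of 0.26. The bonds of the alkyne and the azide show a C1-C8 bond order of 2.58, an N3-N6 bond order of 1.45 and an N6-N7 bond order of 2.10.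

Only now comes the question of height, and a sceptic asks first where the energies come from. Here gas-phase electronic energy is meant, measured from the separate molecules. The calculation arrives at a barrier of 17.2 kcal/mol. The blind forecast of 18.0 kcal/mol for the barrier lies 0.8 kcal/mol over the calculated value. And where does the step finish? The two sides stand apart by an energy of reaction of -75.1 kcal/mol, between the separated, relaxed molecules of the two sides. The path was followed from one starting conformer.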